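What price does this one step exact: `O=C(Nc1cccnc1)N1CCc2cc([S@:4]([CH2:2][CH:5]=[CH2:6])=[O:8])c(Br)cc21>>[S:4]([O:8][CH2:6][CH:5]=[CH2:2])c1cc2c(cc1Br)N(C(=O)Nc1cccnc1)CC2`? The reaction is a [2,3]-sigmatropic shift of an allyl sulfoxide.

Begin with the drawn atoms. In the reactant, S4 carries O8, C2 and a carbon of the benzene ring; C2 is joined to C5, and C5 is joined to C6 by a double bond. The ring carbon next to the one bearing S4 holds the bromine atom. The urea group with its pyridine ring sits on the ring nitrogen, several bonds from S4. In the product, S4 is bonded to O8, O8 is bonded to C6, and the double bond lies between C5 and C2. One bond forms, C6-O8, and one breaks, C2-S4. Around them, S4-O8 becomes single, C5-C2 becomes double, and C6-C5 turns into a single bond.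

What has to be known? A sceptic wants reference lengths for the two drawn changes, taken where each bond is intact. The calculation places these at a C2-S4 distance of 1.84 Å at the path's start and a C6-O8 distance of 1.45 Å at the product end. How long are the same two contacts at the saddle point? Here the calculation has lengths of 1.97 Å for C6-O8 and 2.43 Å for C2-S4 in the transition state.

How much bonding does each of those lengths stand for? Here, GFN2-xTB gave the Wiberg bond orders. The new bond has a bond order of 0.37 for C6-O8 at the transition state, and the breaking bond has a bond order of 0.34 for C2-S4. And what of the bonds around them? That structure carries a bond order of 1.58 for S4-O8, a bond order of 1.52 for C5-C2 and a bond order of 1.42 for C6-C5.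

Now the price itself, which needs a statement of what stands behind the energies. OrbMol v2 (a neural network potential) produced coordinates and energies. For what comes next, barriers count from the starting minimum, in gas-phase electronic energy, save where noted. In the calculation, this step has a 25.1 kcal/mol barrier. And where does the step finish? The computed balance is a reaction energy of 2.6 kcal/mol from start to end of the path. The path was traced from a single initial conformer. The potential was fitted to ωB97M-V in def2-TZVPD. The energy of the saddle point was lowered by three tenths of a kcal/mol, a shift fitted to DFT on steps of this kind.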